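The bonds to make and break in `[H]/N=[C:3](\[CH:1]=C)[CH2:8][C:9](=O)CN>>N=[C:3]=[CH2:8].C=[CH:1][C:9](=O)CN` are three: C9-C1 forms, C8-C9 breaks and C3-C1 breaks. Steps of two public data sets, computed anew, with the same pattern of forming, breaking and order-changing bonds between the same elements make up its class.

What are you looking at on the left? One open-chain molecule, `[H]/N=[C:3](\[CH:1]=C)[CH2:8][C:9](=O)CN`, with four labelled carbons in a chain: C1, C3, C8, C9. Start at C3. It is an imine carbon, with a double bond to a nitrogen that carries one hydrogen, a single bond to C1 and a single bond to C8. C1 is the inner carbon of a vinyl group: it bears one hydrogen and a double bond to a terminal methylene. C8 is a methylene between C3 and C9. C9 is a ketone carbon, with a double bond to oxygen, a single bond to C8 and a single bond to an aminomethyl group.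

Now look at what the bond changes do to that chain. C1 and C9 are its two ends, and the new bond joins them. The vinyl group passes from C3 to C9, and C9 gives up C8 in exchange. C8-C3 rises to a double bond. At the saddle point, the reacting atoms C1, C3, C8 and C9 form a ring of four atoms.

And on the right? Two molecules. One is the ketenimine `[CH2:8]=[C:3]=N`: C3 now bears double bonds to C8 and to the nitrogen, and C8 keeps its two hydrogens. The other is the vinyl ketone `C=[CH:1][C:9](=O)CN`: C9 now bears the vinyl group in place of C8.

Barriers from the minimum at the reactant end of the path, in electronic energy, in the gas phase, on geometries optimised at B3LYP-D3(BJ)/def2-SVP. 87.8 kcal/mol at B3LYP/def2-SVP, 86.7 kcal/mol at B3LYP-D3(BJ)/def2-SVP: this step's barrier moves by -1.1 kcal/mol between the two. The 413 steps of its class computed alike show -0.5 kcal/mol in the median for that change, eight of ten between -1.3 kcal/mol and +0.1 kcal/mol: this step lies inside that span. Between B3LYP/def2-SVP and B3LYP-D3(BJ)/def2-SVP the class's median move is small, -0.5 kcal/mol: on a next step of this class computed alike it is the allowance that counts: 0.8 kcal/mol around the barrier at B3LYP/def2-SVP with the median added, as in eight of ten or more of these steps. On this step itself 87.8 kcal/mol with the median added gives 87.3 kcal/mol, 0.6 kcal/mol from the 86.7 kcal/mol at B3LYP-D3(BJ)/def2-SVP: within that allowance; with nothing added the two barriers lie 1.1 kcal/mol apart; this step is one of the 413 steps counted.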